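How high is the barrier that this molecule's saturated ring must climb to change its shape? The answer begins with the drawing: `CC(C)(C)c1cnc(CSc2cnc([NH:6][C:8](=O)[C@H:9]3[CH2:2][CH2:3][C@H:1]([NH2:4])[CH2:5][CH2:7]3)s2)o1`. The ring in question is the cyclohexane C9-C2-C3-C1-C5-C7, the only saturated ring in the structure. The motion is a cyclohexane ring moving out of its chair. Two groups sit on this ring, at atoms across from each other. C1 bears the amino group N4, and C9 bears the carbonyl carbon C8. From C8, the amide nitrogen N6 leads to a thiazole ring, and the thiazole holds a sulfur atom on its far side. That sulfur continues through a methylene link to an oxazole ring capped by a tert-butyl group. The ring atoms C2, C3, C5 and C7 are plain methylene carbons, with nothing attached beyond hydrogen. Behind both energies and geometries stands OrbMol v2 (a neural network potential). The drawing gives connections and configuration at C1 and C9, but it leaves the motion open. Which way do the groups on C9 and C1 point at the start? What shape does the ring reach at the end? How far does its puckering travel along the path? Does the long chain beyond C8 stay still while the ring moves? How far above the first minimum does the second lie? Take the geometry first. In the chair, C8 on C9 is equatorial and N4 on C1 is equatorial. The ring starts as a chair and finishes as a twist-boat. The ring's puckering amplitude goes from 0.57 Å in the chair to 0.58 Å at the transition state and to 0.76 Å in the twist-boat. The potential approximates ωB97M-V/def2-TZVPD. The group joined through C8-C9 turns as well. The energies come next. The zero is the starting form, with gas-phase electronic energy. Leaving the chair costs an 11.0 kcal/mol barrier. A single initial conformer stands behind the barrier. The second minimum sits 6.7 kcal/mol above the first. From there, the twist-boat faces a barrier of 4.3 kcal/mol for the way back. Other ways out of this chair, and the other chair, were not computed.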